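Read as drawn, the reaction `C[C:9](=[O:4])[N:3](c1ccc(C(F)(F)F)cc1)[SiH3:1]>>C/[C:9]([O:4][SiH3:1])=[N:3]\c1ccc(C(F)(F)F)cc1` starts from an amide in which the nitrogen N3 bears three groups: the acyl carbon C9, the silyl silicon Si1 and an aryl ring. The step drawn here, read from left to right, is a 1,3-shift of a silyl group from nitrogen to oxygen. The silicon Si1 carries three hydrogens and, in the reactant, has N3 as its fourth neighbour. C9 bears a methyl group, is joined to N3 by a single bond and is joined to O4 by a double bond, so O4 is a carbonyl oxygen with no further neighbour. The aryl ring is a six-membered carbon ring that holds N3 at one position and a trifluoromethyl group at the opposite position, para to the nitrogen. The four reacting atoms form a chain in the reactant, running from O4 through C9 and N3 to Si1. O4 and Si1 are the two ends of that chain and share no bond. Four bonds change in this step. Si1-N3 breaks. Si1-O4 forms as a new bond. N3-C9 rises to a double bond. C9-O4 drops to a single bond. The methyl group, the aryl ring with its trifluoromethyl group and the three hydrogens on Si1 keep all their bonds as drawn. The product is a silyl imidate, and what is new in it is the silicon-oxygen bond and the carbon-nitrogen double bond. N3 now bears C9 and the aryl ring, O4 bears C9 and Si1, and C9 bears the methyl group, O4 and N3. The geometries come from B3LYP-D3(BJ)/def2-SVP; the barriers, electronic energies in the gas phase, count from the reactant at its lowest located minimum. At B3LYP-D3(BJ)/def2-SVP this step's barrier is 11.8 kcal/mol, at B3LYP-D3(BJ)/def2-TZVP 11.2 kcal/mol: a move by -0.6 kcal/mol. Of its class 77 steps are computed alike: for them that move has a median of -0.5 kcal/mol, and eight of ten lie between -0.9 kcal/mol and -0.1 kcal/mol: this step lies inside that span. The barrier at B3LYP-D3(BJ)/def2-SVP with the class's median added came within 0.4 kcal/mol of the barrier at B3LYP-D3(BJ)/def2-TZVP in eight of ten or more of these steps: allow for as much on a next step of the class. This step's own sum, 11.3 kcal/mol, misses its barrier at B3LYP-D3(BJ)/def2-TZVP by 0.1 kcal/mol: within the allowance.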